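`C[Si](C)(C)[C:4]1=[CH:7][C@H:5]2[N:3]=[N:10][C@:9]1(C)[N:11]=[N:6]2`

Two bonds have to break, C9-N11 and N6-C5, and no new link between atoms has to be made. Take nothing on trust and start from the drawing: `C[Si](C)(C)[C:4]1=[CH:7][C@H:5]2[N:3]=[N:10][C@:9]1(C)[N:11]=[N:6]2>>C[Si](C)(C)[c:4]1[c:9](C)[n:10][n:3][cH:5][cH:7]1.[N:6]#[N:11]`. As drawn, from left to right, this step is a retro-Diels-Alder loss of dinitrogen from the bicyclic adduct of an azine and an alkyne.

Check the connections one by one. C5 and C9 are the bridgeheads of the reactant, and three bridges of two atoms each run between them: C7 and C4, N3 and N10, N6 and N11. The trimethylsilyl group stands on C4, and the methyl group on C9. The two cuts differ in the drawing: C9 bears the methyl group and lies next to C4, whereas C5 bears a hydrogen and lies next to C7. Cut C9-N11 and N6-C5, and the bridge of N6 and N11 leaves as dinitrogen, its two atoms joined by a triple bond. The other product holds one six-membered ring. Walk round it: C4, C9, N10, N3, C5, C7, and back to C4. The methyl group and the trimethylsilyl group stand on neighbouring ring atoms there. The timing and the cost of the two cuts still have to be found.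

By bond order is meant the Wiberg bond order in the IAO basis, by charge the IAO charge. Here the level is B3LYP-D3(BJ)/def2-SVP in the gas phase, energies are told in electronic energy and a barrier is measured from the minimum at the reactant end of the path, save where something else is named.

How long are C9-N11 and N6-C5 close to the reactant end? Once 2% of the stretch of the path in which the bonds change lies behind, the electronic energy at B3LYP-D3(BJ)/def2-SVP in the gas phase has come to 0.5 kcal/mol above the minimum at the reactant end of the path; C9-N11 measures 1.58 Å (bond order 0.83), N6-C5 measures 1.57 Å (0.85).

Where does the transition state lie? The transition state comes at 14% of the stretch of the path in which the bonds change.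

How high is that saddle point? The climb comes out as a 1.3 kcal/mol barrier in electronic energy above the minimum at the reactant end of the path at B3LYP-D3(BJ)/def2-SVP in the gas phase, and as a 2.1 kcal/mol barrier in electronic energy above the minimum at the reactant end of the path at ωB97M-V/def2-TZVP//B3LYP-D3(BJ)/def2-SVP in the gas phase.

How far have C9-N11 and N6-C5 come by then? Early or late is judged here by the bond orders: on average the two breaking bonds have come 23% of their way at the transition state (early under 40%, late over 60%), which makes it early; the place on the way, in per cent of the stretch, is a second measure.

Is one of the two ahead at that saddle point? At the transition state, C9-N11 and N6-C5 are about equally far along.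

A single snapshot proves little, so ask of the whole path: does C9-N11 go first, or N6-C5? Along the path C9-N11 and N6-C5 change together.

At which point of the stretch is each of them half changed? C9-N11 is half changed at 33% of the stretch of the path in which the bonds change, and N6-C5 is half changed at 33% of that stretch.

The path runs in one stage.

What is left of C9-N11 and N6-C5 towards the far side of the stretch? Once 96% of the stretch of the path in which the bonds change lies behind, the electronic energy at B3LYP-D3(BJ)/def2-SVP in the gas phase has come to 41.0 kcal/mol below the minimum at the reactant end of the path; C9-N11 measures 2.40 Å (bond order 0.05), N6-C5 measures 2.44 Å (0.06).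

From the point at 96% of that stretch the energy has 18.3 kcal/mol yet to fall to the minimum at the product end of the path. The calculation gives a reaction energy that comes to -59.3 kcal/mol in electronic energy between the minima at the two ends of the path at B3LYP-D3(BJ)/def2-SVP in the gas phase.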